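`C/[N:7]=[C:2](\c1cccc(Cl)c1)[O:6][C:8](C)=O`

The reaction as drawn has a methyl group on N7, a meta-chlorophenyl ring on C2 and an acetyl group on O6: `C/[N:7]=[C:2](\c1cccc(Cl)c1)[O:6][C:8](C)=O>>C[N:7]([C:2](c1cccc(Cl)c1)=[O:6])[C:8](C)=O`. As drawn, from left to right, this step is a Mumm rearrangement. In the reactant, C2 has three neighbours: the aryl ring, O6 through a single bond and N7 through a double bond. N7 has two neighbours, C2 and its methyl carbon. O6 links C2 to C8 by two single bonds, and C8 is the carbonyl carbon of the acetyl group, bearing a methyl group and a doubly bonded oxygen. The atoms C8, O6, C2 and N7 form an open chain with C8 and N7 at its ends. N7-C8 forms between these ends, and O6-C8 breaks. C2-O6 rises to a double bond, and C2-N7 drops to a single bond. The product `C[C:8](=O)[N:7](C)[C:2](=[O:6])c1cccc(Cl)c1` has a new bond between N7 and C8 and a new carbonyl group at C2: N7 now bears three carbon neighbours, namely its methyl carbon and the carbonyl carbons C2 and C8, and O6 is bonded to C2 alone. Both barriers start from the reactant at its lowest located minimum; B3LYP-D3(BJ)/def2-SVP, gas phase, is the level of geometries, harmonic frequencies and energies alike; in this class one molecule passes through the saddle point. The energy that vibrations keep at absolute zero, the zero-point energy, differs between starting point and saddle point: that difference is added to the electronic barrier. This step has an electronic barrier of 17.4 kcal/mol; with zero-point energy it stands at 16.7 kcal/mol: a correction of -0.7 kcal/mol. 155 steps counted for the class: a median correction of -0.8 kcal/mol, four in five between -1.1 kcal/mol and -0.6 kcal/mol; this step's correction lies inside that range. Expect a further step's barrier with zero-point energy to be its electronic barrier less 0.8 kcal/mol, with a margin of 0.3 kcal/mol, as in at least four of five counted steps of the class. What the median correction gives here, 16.6 kcal/mol, misses the computed 16.7 kcal/mol by 0.1 kcal/mol: inside the margin.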